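How far along its path does the saddle point of `C[c:4]1[n:10][n:5][cH:3][n:9][n:6]1.CS[C:1](C)=[CH2:7]>>CS[C@:1]1(C)[C@@H:3]2[N:5]=[N:10][C@@:4](C)([N:6]=[N:9]2)[CH2:7]1` lie, and does this step go with its class?

Two bonds have to be made, C4-C7 and C3-C1. As drawn, from left to right, this step is a Diels-Alder reaction of an azine with an alkene.

No bond is lost outright in this step: every pair of atoms joined in the reactants stays joined in the product. The remaining changes are changes of bond order, and the structures show where they lie.

Start with the azine `C[c:4]1[n:10][n:5][cH:3][n:9][n:6]1`. It is a six-membered ring of four nitrogens and two carbons, read round as C4, N10, N5, C3, N9, N6 and back to C4. The two ring carbons are the reacting atoms of this partner, and two nitrogens separate them on each way round the ring. C4 stands between N10 and N6, and C3 stands between N5 and N9. C4 carries a methyl group and C3 carries a hydrogen, and the ring bears nothing else.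

Now the alkene `CS[C:1](C)=[CH2:7]`. Its double bond joins C1 and C7. C7 is a methylene end with two hydrogens. C1 carries a methyl group and a methylthio group, whose sulfur is bonded directly to C1. As drawn, the methylene end C7 joins the methyl-bearing C4, and C1, with its two groups, joins the hydrogen-bearing C3.

Next, the bonds that change order. C7-C1 drops to a single bond. Each of C4-N6, C4-N10, N9-C3 and N5-C3 drops to a single bond. N6-N9 rises to a double bond, and N10-N5 rises to a double bond. C1, C3, C4 and C7 each end with four single bonds.

The product `CS[C@:1]1(C)[C@@H:3]2[N:5]=[N:10][C@@:4](C)([N:6]=[N:9]2)[CH2:7]1` is bicyclic, with C3 and C4 as its bridgeheads. Three bridges of two atoms run between them: N5 and N10 as one, N9 and N6 as another, C1 and C7 as the third. The methyl group stays on C4 and the hydrogen stays on C3. C1 keeps its methyl and methylthio groups and now stands next to the bridgehead C3, while C7 is a ring methylene next to the bridgehead C4.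

How far a bond has come means the share that it has made of its change in Wiberg bond order between the path's two ends; energies are electronic, at B3LYP-D3(BJ)/def2-SVP, in the gas phase, counted from the complex of the two partners. 20.2 kcal/mol up to the saddle point, -8.6 kcal/mol from end to end of the path. The saddle point has C4-C7 at 1.99 Å (bond order 0.48) and C3-C1 at 2.32 Å (bond order 0.27). On the mean the two forming bonds have come 40% of their way at the saddle point; the 210 steps of its class computed alike show a median of 42%, eight of ten between 39% and 44%: this step lies at the lower edge of that span, within a point of its end. Of these steps the half with a reaction energy of -7.0 kcal/mol or under has its saddle points at a median of 41%, the other half at 43%: in this class the bonds have come less far at the saddle points of the more downhill steps; this step is of the more downhill half. Three classes, computed alike and ordered by their median reaction energies, each with that median and, behind it, the median of how far the bonds have come at its saddle points: 120 steps of the kind an epoxidation of an alkene by a peracid (the Prilezhaev reaction): -52.6 kcal/mol, 28%; 174 steps of the kind a 6 pi electrocyclic ring closure: -22.7 kcal/mol, 40%; this step's own class, 210 steps: -7.0 kcal/mol, 42%. Within 3 points of the median of this step's class: there lie eight of ten or more of its steps, and so much a next step of the class has to allow for; less far the more downhill that next step is. This step's reaction energy is better taken from ωB97M-V/def2-TZVP, which on the same geometries gives -14.5 kcal/mol. At ωB97M-V/def2-TZVP the median reaction energy for this step's class would be about -13 kcal/mol in place of -7.0 kcal/mol.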